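The forecaster thought of the ring at once on seeing `Cl[C:4]#[N+:5][N-:3]c1ccccc1.Fc1c(F)c(F)c([C:1]#[CH:2])c(F)c1F>>Fc1c(F)c(F)c(-[c:1]2[n:3](-c3ccccc3)[n:5][c:4](Cl)[cH:2]2)c(F)c1F`: the new bonds C4-C2 and N3-C1 should close a five-membered ring that would become a pyrazole. As drawn, from left to right, this step is a 1,3-dipolar cycloaddition of a nitrile imine to an alkyne. Partner A is `Cl[C:4]#[N+:5][N-:3]c1ccccc1`, which bears N3, C4 and N5, and partner B is `[CH:2]#[C:1]c1c(F)c(F)c(F)c(F)c1F`, which bears C1 and C2. As drawn, C4 carries the chlorine, N5 stands in the middle of the chain, and N3 carries the phenyl group. C1 carries the pentafluorophenyl ring, and C2 is the terminal carbon with its one hydrogen. In the product, N5 is bonded to both N3 and C4, and the five ring atoms are C1, N3, N5, C4 and C2.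

The forecaster reasoned that closing this ring should make the step strongly exergonic. The forecaster concluded that the transition state should be early. The forecaster judged that partner A should be the electron-rich partner, with its nucleophilic character resting mainly on C4. The chlorine was expected to change that very little. The forecaster reasoned that the pentafluorophenyl ring should withdraw electron density from the alkyne and make partner B a good electrophile. The empty orbital of partner B was expected to have its largest coefficient on the terminal carbon C2. The forecaster inferred that the main interaction should run between C4 and C2, so that C4-C2 should be the shorter of the two forming bonds. N3-C1 was expected to stay longer because it would join N3 and its phenyl group to the carbon carrying the fluorinated ring. The forecaster argued that an exergonic step with strong frontier-orbital matching should leave both forming bonds long at the transition state. The pairing of an electron-poor alkyne with an electron-rich dipole should lower the electronic barrier. The forecaster assumed that the loss of translational and rotational entropy in a bimolecular step should raise the free energy barrier again. From all this the forecaster guessed a value for that barrier, and it guessed a length for each forming bond.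

The frontier orbitals of the separate molecules open the calculated picture. The calculation places the HOMO of partner A at -6.1 eV at B3LYP-D3(BJ)/def2-SVP and the LUMO of partner A at -2.4 eV at B3LYP-D3(BJ)/def2-SVP. The corresponding levels of the other molecule are the HOMO of partner B at -7.2 eV at B3LYP-D3(BJ)/def2-SVP and the LUMO of partner B at -1.8 eV at B3LYP-D3(BJ)/def2-SVP. Between the two molecules, the gap from the HOMO of partner A to the LUMO of partner B at B3LYP-D3(BJ)/def2-SVP, 4.3 eV, is smaller than the gap from the HOMO of partner B to the LUMO of partner A at B3LYP-D3(BJ)/def2-SVP, 4.8 eV.

Next comes the energy of the step. The setting, unless another is named: free energy (harmonic, 1 atm), ωB97M-V/def2-TZVP//B3LYP-D3(BJ)/def2-SVP, the gas phase, with a barrier measured from the separated molecules. The climb to the saddle point comes out as a barrier of 14.6 kcal/mol at ωB97M-V/def2-TZVP//B3LYP-D3(BJ)/def2-SVP in the gas phase, in free energy (harmonic, 1 atm), above the separated molecules. The blind forecast of 22.0 kcal/mol for the barrier in free energy (harmonic, 1 atm) above the separated molecules at ωB97M-V/def2-TZVP//B3LYP-D3(BJ)/def2-SVP in the gas phase proved 7.4 kcal/mol too high. Bringing the molecules into the shapes of the saddle point has its price: the electronic distortion energy of partner A at B3LYP-D3(BJ)/def2-SVP in the gas phase, 5.9 kcal/mol, is larger than that of partner B, 3.4 kcal/mol. Their contact there brings an electronic interaction energy of -14.9 kcal/mol between the two distorted partners at the transition state at B3LYP-D3(BJ)/def2-SVP in the gas phase. The whole step from separate molecules to product comes to a reaction energy of -97.4 kcal/mol at ωB97M-V/def2-TZVP//B3LYP-D3(BJ)/def2-SVP in the gas phase, in free energy (harmonic, 1 atm), between the separate, relaxed molecules of the two sides.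

The geometry of the saddle point is the next question. The optimised structure has C4-C2 measuring 2.27 Å at the transition state, and the path ends with C4-C2 measuring 1.41 Å at the product end of the path. The blind forecast of 2.20 Å for C4-C2 at the transition state proved 0.07 Å too short, which counts as a hit. The same structure has N3-C1 measuring 2.85 Å, and the path ends with N3-C1 measuring 1.38 Å at the product end of the path. The blind forecast of 2.55 Å for N3-C1 at the transition state proved 0.30 Å too short.

Bonding and charge complete the description. Charges are IAO charges and bond orders are Wiberg bond orders in the IAO basis, at B3LYP-D3(BJ)/def2-SVP. The new ring bonds appear as C4-C2 with a bond order of 0.23 at the transition state and N3-C1 with a bond order of 0.09. The bonds already present in the two molecules stand as N5-N3 with a bond order of 1.43, C4-N5 with a bond order of 2.02 and C2-C1 with a bond order of 2.60. Between the molecules, partner A has given up 0.06 e of charge at the transition state, and partner B has taken up 0.06 e of charge at the transition state. The path runs in two stages through a single transition state, with no minimum between them. In this path, along the path C4-C2 changes before N3-C1. Measured against the product end, C4-C2 stands at 17% of its change in bond order at the transition state, and N3-C1 stands at 7% of its change in bond order. On average the two forming bonds stand at 12% of their change in bond order. The blind forecast that the transition state would be early holds: the saddle point is early.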